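`[Cl:2][C:3][Cl:8].Br[C:4]#[CH:9]>>Br[C:4]1=[CH:9][C:3]1([Cl:2])[Cl:8]`

`[Cl:2][C:3][Cl:8].[CH:9]#[CH:4]>>[Cl:2][C:3]1([Cl:8])[CH:9]=[CH:4]1`

The two reactions shown share their class: either one, taken from left to right as drawn, is an addition of a singlet carbene to an alkyne (a cyclopropene forms).

The one change between the two structures is the group on C4: a bromine atom in the bromo member, a hydrogen atom in the hydrogen member. The left-hand side of the bromo member holds the carbene `[Cl:2][C:3][Cl:8]` and the alkyne `[CH:9]#[C:4]Br`; its right-hand side holds the cyclopropene `[Cl:2][C:3]1([Cl:8])[CH:9]=[C:4]1Br`. The hydrogen member has the same carbene on the left, with the alkyne `[CH:9]#[CH:4]`, and the cyclopropene `[Cl:2][C:3]1([Cl:8])[CH:9]=[CH:4]1` on the right. In both members the right-hand side has two bonds that the left-hand side lacks, C3-C9 and C3-C4, and these close a three-membered ring of C3, C4 and C9. The triple bond between C4 and C9 on the left is a double bond on the right, and no bond between two atoms is gone. The changed group sits directly on C4, an atom whose bonds change, on both sides of each reaction; on the right, C4 is a ring atom.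

Reaction energies are ranked with their signs, the more negative being the lower, and not ranked at 1.0 kcal/mol or less apart; either member's reaction energy is a difference between the separate, relaxed molecules of the two sides: right-hand side less left-hand side; neither the kind of energy nor the level changes: each number is an electronic reaction energy at B3LYP-D3(BJ)/def2-SVP; the four numbers rest on the structures optimised in the gas phase. The bromo member's reaction energy in the gas phase amounts to -73.9 kcal/mol, the hydrogen member's to -69.8 kcal/mol: a difference of 4.1 kcal/mol, and the bromo member lies lower. For the reaction energy in a conductor-like polarizable continuum model of acetonitrile the calculation returns -73.1 kcal/mol for the bromo member and -69.0 kcal/mol for the hydrogen member: the bromo member is lower in reaction energy by 4.1 kcal/mol. On paper, the hydrogen member's reaction forwards and the bromo member's backwards add up to an exchange, whose energy is the hydrogen member's reaction energy less the bromo member's. The bromo member's reaction energy shifts by +0.8 kcal/mol between the gas phase and the conductor-like model of acetonitrile; the hydrogen member's shifts by +0.8 kcal/mol; the difference is +4.1 kcal/mol both times: unchanged to the tenth. Within the class (177 counted pairs from 135 reactions), 0.3 kcal/mol is the median size of a difference's change, 0.4 kcal/mol that of a reaction energy's shift; in eight pairs out of ten the change is 0.7 kcal/mol or less; for the 79 pairs that can be ranked in the gas phase, the ranking in the conductor-like model of acetonitrile is the same in 67, reversed in none and too close to call in 12; this pair is part of that count. For a pair of the class that was not counted, the difference in the gas phase is kept as the estimate in the conductor-like model of acetonitrile, with 0.7 kcal/mol either way covering eight cases out of ten; of the 79 ranked pairs the ranking survives in 67; one reaction energy alone shifts by 0.4 kcal/mol in the median, more than the 0.3 kcal/mol of a difference but short of double; the accuracy of the continuum model is not what these counts test. The rule holds exactly here: the difference is the same to the tenth at both settings; and the bromo member keeps the lower reaction energy from the gas phase to the conductor-like model of acetonitrile.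

How often such an estimate holds was counted on some computed cases of the class; for further cases it may hold less often.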